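`Cl[C@H:3]1[CH2:11][C@H:9]2[CH:8]=[CH:2][C@@H:10]1[CH:4]=[CH:1]2`

C9-C11 and C10-C3 are the two bonds that have to break, and C3-C11 is the bond that has to rise to a double bond, in `Cl[C@H:3]1[CH2:11][C@H:9]2[CH:8]=[CH:2][C@@H:10]1[CH:4]=[CH:1]2>>Cl[CH:3]=[CH2:11].[cH:9]1[cH:8][cH:2][cH:10][cH:4][cH:1]1`. The step drawn here, read from left to right, is a retro-Diels-Alder loss of an alkene from a bicyclooctadiene to an arene.

The reactant `Cl[C@H:3]1[CH2:11][C@H:9]2[CH:8]=[CH:2][C@@H:10]1[CH:4]=[CH:1]2` is a chlorinated bicyclooctadiene with C9 and C10 as its bridgehead carbons, each bearing one hydrogen. Three bridges of two carbons join these bridgeheads. One bridge runs through C8 and C2, which share a double bond, with C8 bonded to C9 and C2 bonded to C10. A second runs through C1 and C4, which also share a double bond, with C1 bonded to C9 and C4 bonded to C10. The third bridge is saturated: C11, a methylene carbon, is bonded to C9, and C3, which bears the chlorine and one hydrogen, is bonded to C10. Each of the three rings that a pair of bridges encloses has six members as drawn. The chlorine is the only substituent, and C3, C9 and C10 are the three stereocentres as drawn.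

Both bonds that break belong to the saturated bridge, one at each bridgehead. No bond joins atoms that were apart in the reactant. The ring bonds C9-C8, C9-C1, C2-C10 and C10-C4, single as drawn in the reactant, and C8-C2 and C4-C1, double as drawn there, all become bonds of one arene ring. One molecule thus gives two. What is new is the benzene ring `[cH:9]1[cH:8][cH:2][cH:10][cH:4][cH:1]1` of C9, C8, C2, C10, C4 and C1, each carbon bearing one hydrogen, and the double bond of chloroethene `[CH2:11]=[CH:3]Cl`, with the chlorine on C3 and C11 as a methylene end. None of the three stereocentres is left.

B3LYP-D3(BJ)/def2-SVP for energies, geometries and harmonic frequencies alike, an ideal gas at 298.15 K and 1 atm; in this class one molecule passes through the saddle point, and barriers count from the reactant at its lowest located minimum. The Gibbs free energy of activation is the electronic barrier plus the changes in zero-point energy and thermal enthalpy, plus the entropy term, which is minus the temperature times the change in entropy. The barrier goes from 30.7 kcal/mol in electronic energy to 27.7 kcal/mol in free energy: by -3.0 kcal/mol. The entropy term alone comes to -0.7 kcal/mol: a single molecule keeps its translation and nearly all its rotation on the way to the saddle point. In the 113 reactions counted for this class the median correction is -3.0 kcal/mol, four in five from -3.4 kcal/mol to -2.7 kcal/mol; here it lies inside that range. Among these reactions a correction of -3.0 kcal/mol brought the electronic barrier to the one in free energy, within a margin of 0.4 kcal/mol, in at least four cases in five. Here: 27.7 kcal/mol with the median correction, 27.7 kcal/mol by the calculation: 0.0 kcal/mol apart, inside the margin.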